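`O=[N+]([O-])c1cccc(C[CH2:9][C:8](=O)[CH:4]=[N+:2]=[N-:7])c1`

In the reactant, C8 is a carbonyl carbon with two carbon neighbours: on one side the methylene carbon C9, on the other C4, which bears one hydrogen and the diazo unit of N2 and N7, with the formal positive charge on N2 and the formal negative charge on N7. C9 is joined through a further methylene group to a benzene ring, and that ring carries a nitro group meta to the chain. The reaction as drawn is `O=[N+]([O-])c1cccc(C[CH2:9][C:8](=O)[CH:4]=[N+:2]=[N-:7])c1>>[N:7]#[N:2].O=[N+]([O-])c1cccc(C[CH2:9][CH:4]=[C:8]=O)c1`. The step drawn here, read from left to right, is a Wolff rearrangement. Two bonds break in this step, C4-N2 and C9-C8, and one new bond forms, C9-C4. The loss of C4-N2 releases N2 and N7 as the dinitrogen molecule `[N:7]#[N:2]`, in which N2-N7 rises to a triple bond. C9 leaves the carbonyl carbon C8 and is attached to C4 in the organic product. That product, `O=[C:8]=[CH:4][CH2:9]Cc1cccc([N+](=O)[O-])c1`, is a ketene: C8-C4 rises to a double bond, C4 now bears C9 and one hydrogen beside that double bond, and C8 is bonded to C4 and its oxygen alone, through two cumulated double bonds. Gas phase, electronic energies, barriers from the reactant at its lowest located minimum; the geometries come from B3LYP-D3(BJ)/def2-SVP. At B3LYP-D3(BJ)/def2-SVP this step's barrier is 44.1 kcal/mol, at B3LYP-D3(BJ)/def2-TZVP 38.8 kcal/mol: a move by -5.3 kcal/mol. The class's own record, 107 steps computed alike: a median move of -5.7 kcal/mol, eight of ten from -6.2 kcal/mol to -4.9 kcal/mol: this step lies inside that span. Take the barrier at B3LYP-D3(BJ)/def2-SVP of a next step computed alike and add the median of its class; the barrier at B3LYP-D3(BJ)/def2-TZVP should lie within 0.8 kcal/mol of that: eight of ten or more of the counted steps lay inside. If nothing is added, this step's barrier at B3LYP-D3(BJ)/def2-SVP is 5.3 kcal/mol off the one at B3LYP-D3(BJ)/def2-TZVP; adding the median gives 38.4 kcal/mol and leaves 0.4 kcal/mol: within the allowance. The 107 steps counted include this step.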